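`Br[C:2]([CH:7]=[CH2:1])=[CH2:3].O=C1C=CC(=O)[CH:8]=[C:9]1F`

Let us draw the ring in which the bonds change: C1, C7, C2, C3, C8, C9, six atoms at the saddle point, and the calculation has it in the exo shape. The diene `[CH2:1]=[CH:7][C:2](=[CH2:3])Br` supplies four of them, with the bromine on C2 and the two methylene ends at C1 and C3. The quinone `O=C1C=CC(=O)[C:9](F)=[CH:8]1` supplies C8 and C9, and C9 is the carbon that bears the fluorine.

We read the changes off the drawing. C1-C9 forms and C3-C8 forms. C1-C7 drops to a single bond, and C2-C3 drops to a single bond as well. C7-C2 rises to a double bond, and C9-C8 drops to a single bond. What we get is `O=C1C=CC(=O)[C@]2(F)CC=C(Br)C[C@H]12`, in which a new six-membered carbocycle shares one edge with the quinone ring, with the fluorine and a hydrogen on the two carbons of that edge.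

The saddle point and the minima on both sides of it are optimised at B3LYP-D3(BJ)/def2-SVP, and the other two levels are single points on those structures. That leaves us with questions for the board. How high is the climb from the separated diene and quinone? What happens to that number when we keep the structures and change the level?

Here we fix the convention: energies are given in electronic energy at B3LYP-D3(BJ)/def2-SVP in the gas phase, unless something else is named, and a barrier is counted from the separated molecules.

We begin with the shifts. For the first of the other levels, going from B3LYP-D3(BJ)/def2-SVP to M06-2X/6-31G(d)//B3LYP-D3(BJ)/def2-SVP, in electronic energy in the gas phase, raises the barrier, counted from the separated molecules, by 2.8 kcal/mol. For the second, going from B3LYP-D3(BJ)/def2-SVP to PBE0-D3(BJ)/def2-TZVP//B3LYP-D3(BJ)/def2-SVP, in electronic energy in the gas phase, moves the barrier, counted from the separated molecules, by 0.8 kcal/mol, which counts as about the same.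

Now we write the barriers themselves beside the ring, in the same order of levels: the barrier in electronic energy above the separated molecules in the gas phase, always with the saddle point and the minima on both sides as optimised at B3LYP-D3(BJ)/def2-SVP, comes to 11.6 kcal/mol at B3LYP-D3(BJ)/def2-SVP, 14.4 kcal/mol at M06-2X/6-31G(d) and 12.4 kcal/mol at PBE0-D3(BJ)/def2-TZVP.

The reaction energies get their own corner of the board. For the geometry's own level the computed value is a -44.8 kcal/mol reaction energy in electronic energy between the separate, relaxed molecules of the two sides at B3LYP-D3(BJ)/def2-SVP in the gas phase. The first single point gives a -50.5 kcal/mol reaction energy in electronic energy between the separate, relaxed molecules of the two sides at M06-2X/6-31G(d)//B3LYP-D3(BJ)/def2-SVP in the gas phase. The second one yields a -47.5 kcal/mol reaction energy in electronic energy between the separate, relaxed molecules of the two sides at PBE0-D3(BJ)/def2-TZVP//B3LYP-D3(BJ)/def2-SVP in the gas phase.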